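`c1cccc(n1)C(=O)N(c1[c:6]c(cnc1Cl)Cl)C[CH:7]=[CH2:1]`

C1-C6 and C1-C7 are the two bonds to ask about in `c1cccc(n1)C(=O)N(c1[c:6]c(cnc1Cl)Cl)C[CH:7]=[CH2:1]>>n1c(Cl)c2[c:6](c(Cl)c1)[CH2:1][CH:7]CN2C(c1ccccn1)=O`. C1-C6 is the new bond: it joins C1, the terminal methylene of the allyl group, to C6, the ring carbon that carries the radical. C1-C7 drops to a single bond, and in the product the radical centre is C7. No bond is drawn as breaking. Read left to right, the step is a six-membered ring closure by an aryl radical onto an allyl group. What sits beside the reacting atoms? C6 lies between a ring carbon bearing chlorine and the ring carbon bearing the amide nitrogen. C7 is attached to the methylene on that nitrogen, which also carries a carbonyl group bearing a pyridine ring. None of this says how the step looks at its highest point, so three things have to be known. How far apart are C1 and C6 there? Has the double bond stretched? How much energy does the step ask for, and how much does it return?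

For the first question, the computed structure has C1-C6 at 2.37 Å in the transition state, next to a C1-C6 distance of 1.50 Å at the product end. The drawn double bond shows C1-C7 of length 1.32 Å at the reactant end, a C1-C7 distance of 1.34 Å at the saddle point and a C1-C7 distance of 1.49 Å at the path's end. Now the energies: barriers count from the minimum on the reactant side, as gas-phase electronic energy. The energies and geometries come from the neural network potential OrbMol v2. How high is the climb? The computation gives a 1.9 kcal/mol barrier. And the balance of the whole step? It comes out as a -42.3 kcal/mol reaction energy, from start to end of the path. A single starting conformer lies behind the barrier. The potential was trained to match ωB97M-V/def2-TZVPD.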